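What separates the two reaction energies of this step between an alkyne and boron tribromide, and what margin do I keep on a further step?

Let us start with the groups in the drawing: `CC(C)(C)[C:5]#[CH:1].Br[B:9](Br)[Br:6]>>CC(C)(C)/[C:5](=[CH:1]/[Br:6])[B:9](Br)Br`. As drawn, from left to right, this step is a haloboration of an alkyne, boron and the halogen adding to one side over four centres.

The left side holds two molecules. The alkyne is tert-butylacetylene, `[CH:1]#[C:5]C(C)(C)C`: the tert-butyl group stands on C5, and C1 is the terminal carbon, with one hydrogen on it. The other molecule is boron tribromide, `Br[B:9](Br)[Br:6]`, in which B9 carries three bromine atoms; the one labelled Br6 is the bromine that reacts.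

The right side holds one molecule, `CC(C)(C)/[C:5](=[CH:1]/[Br:6])[B:9](Br)Br`, an alkene with a dibromoboryl group on one carbon and a bromine atom on the other. Two bonds are new there. C5-B9 forms, which places boron on the carbon that bears the tert-butyl group. C1-Br6 forms, which places bromine on the carbon that bears the hydrogen. One bond is gone: B9-Br6 breaks. C5-C1, a triple bond on the left, is drawn as a double bond on the right. Across that double bond, as drawn, Br6 and B9 are cis to each other.

The class is one in which two molecules become one; for both reaction energies the reactant side's energy is taken off the product side's: a difference between the separate, relaxed molecules of the two sides; everything here is at B3LYP-D3(BJ)/def2-SVP in the gas phase, the geometries and harmonic frequencies too; 298.15 K, every species an ideal gas at 1 atm. For this step the calculation gives a reaction energy of -22.2 kcal/mol in electronic energy and of -8.8 kcal/mol in free energy: its correction is +13.4 kcal/mol. +11.2 kcal/mol is the entropy term by itself: two freely moving molecules have become one, which trades translation and rotation for vibration; the remaining +2.2 kcal/mol of the correction comes from zero-point energy and thermal enthalpy. Over all 22,021 computed steps in which two molecules become one, whatever their class, none larger than 28 non-hydrogen atoms, the median of the corrections is +18.1 kcal/mol and four in five fall between +16.1 kcal/mol and +19.7 kcal/mol; where no class is known, add 18.1 kcal/mol to the electronic reaction energy and keep a margin of 2.0 kcal/mol. That count is mostly of cycloadditions, though, and a whole class of any kind can lie outside its margin, often at about 15 kcal/mol. Set apart as this class, 62 counted steps show a median correction of +13.7 kcal/mol, with +12.6 kcal/mol to +14.6 kcal/mol for four in five; the step told here stands inside that range. The finer rule puts the reaction energy in free energy of a further step of the class at its electronic reaction energy plus 13.7 kcal/mol, margin 1.1 kcal/mol, that range's farthest reach from its median; what the margin covers is the correction's spread, not the error of a reaction energy. Here the rule by the count of molecules yields -4.1 kcal/mol and the calculation -8.8 kcal/mol: a gap of 4.7 kcal/mol, outside that rule's margin of 2.0 kcal/mol. By the class's median, -22.2 kcal/mol plus 13.7 kcal/mol, the estimate for this step is -8.5 kcal/mol: a gap of 0.3 kcal/mol to the computed -8.8 kcal/mol, inside the class's margin of 1.1 kcal/mol; on this step the class's rule is the closer of the two.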